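Groups at the business end first, straight off `CC(=O)c1cc[c:4]([N:6]=[N+:2]=[N-:1])[n:5]n1>>CC(=O)c1cc[c:4]2[n:6][n:2][n:1][n:5]2n1`: C4 carries the azido chain, with N6 bound to C4, then N2, then the end nitrogen N1, and the ring nitrogen N5 stands next to C4.

The step drawn here, read from left to right, is an azide-tetrazole ring closure.

The reactant `CC(=O)c1cc[c:4]([N:6]=[N+:2]=[N-:1])[n:5]n1` has a six-membered ring of four carbons and two adjacent nitrogens, N5 and an unlabelled neighbour. An acetyl group sits on the ring carbon bound to that unlabelled nitrogen, across the ring from C4. Formal charges in the reactant: plus on N2, minus on N1, neutral overall. N5-N1 forms, the one new bond of the step, joining the end of the chain to the ring nitrogen. That closes a five-membered ring of C4, N6, N2, N1 and N5, four nitrogens and one carbon, which shares C4 and N5 with the six-membered ring in the product `CC(=O)c1cc[c:4]2[n:6][n:2][n:1][n:5]2n1`. C4-N6 gains double-bond character as drawn. N2-N1 now lies inside the new ring. N5 ends up bound to C4, N1 and its unlabelled neighbour, and the product carries no formal charges.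

A barrier is counted from the reactant at its lowest located minimum; no structure was relaxed in a solvent model: each such model acts on the gas-phase geometries as they are; the barriers told here are electronic energies, all at B3LYP-D3(BJ)/def2-SVP. This step has a barrier of 18.7 kcal/mol in the gas phase and one of 18.9 kcal/mol in a conductor-like polarizable continuum model of acetonitrile, a shift of +0.2 kcal/mol with the change of medium. Taking the 414 counted steps of the class together, eight of ten shifts lie from -1.8 kcal/mol to -0.5 kcal/mol, around a median of -1.2 kcal/mol; this step is one of the counted; it lies above that span. Turning to a further step of this class, the barrier in the gas phase less 1.2 kcal/mol serves as the estimate of the one in the conductor-like model of acetonitrile, plus or minus 0.7 kcal/mol, the span's greatest distance from the median; no error of a continuum model is in that margin, only the spread of the shift; at 0.7 kcal/mol the margin is over half of the median's 1.2 kcal/mol: the rule says which way the barrier shifts rather than how far. Worked through for this step, 18.7 kcal/mol less 1.2 kcal/mol equals 17.5 kcal/mol; the barrier computed in the conductor-like model of acetonitrile is 18.9 kcal/mol; the gap, 1.4 kcal/mol, lies outside the margin; without the 1.2 kcal/mol of the rule the gap is 0.2 kcal/mol, the smaller of the two: here the 1.2 kcal/mol takes the estimate further off.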